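`C[C:7]#[N+:6][O-:9].C1CC1[C:3]#[CH:4]`

What is the barrier of this step, and how does its value depend on the kind of energy and the level of theory? C7 carries a methyl group and is bonded to N6, which carries O9, in `CC#[N+][O-]`. C3 carries a cyclopropyl group and is triply bonded to C4, which carries a hydrogen, in `C#CC1CC1`. The step as drawn is `C[C:7]#[N+:6][O-:9].C1CC1[C:3]#[CH:4]>>C[c:7]1[n:6][o:9][cH:4][c:3]1C1CC1`. The step drawn here, read from left to right, is a 1,3-dipolar cycloaddition of a nitrile oxide to an alkyne. The bonds C7-C3 and O9-C4 form, and a ring of five atoms closes.

The forecaster reasoned that the methyl group on C7 should act as a mild donor and raise the barrier slightly. The forecaster judged that the small cyclopropyl group on C3 should add little. The forecaster concluded that neither group should change the barrier much. The forecaster reasoned that the step should release energy because two pi bonds would be traded for two new single bonds. It thought the aromatic ring of the product should add to that release.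

Now the energies. The level is ωB97M-V/def2-TZVP//B3LYP-D3(BJ)/def2-SVP in the gas phase, the energies are given in electronic energy and a barrier is counted from the separated molecules, unless something else is named. The calculation gives a barrier of 16.8 kcal/mol in electronic energy above the separated molecules at ωB97M-V/def2-TZVP//B3LYP-D3(BJ)/def2-SVP in the gas phase. The blind forecast of 13.0 kcal/mol for the barrier in electronic energy above the separated molecules at ωB97M-V/def2-TZVP//B3LYP-D3(BJ)/def2-SVP in the gas phase proved 3.8 kcal/mol too low.

The first correction to the bare electronic energy is the zero-point energy, which leads to a barrier of 17.6 kcal/mol in electronic energy with zero-point energy above the separated molecules at ωB97M-V/def2-TZVP//B3LYP-D3(BJ)/def2-SVP in the gas phase. Enthalpy comes next, with a barrier of 17.1 kcal/mol in enthalpy above the separated molecules at ωB97M-V/def2-TZVP//B3LYP-D3(BJ)/def2-SVP in the gas phase. The step to free energy brings a barrier of 28.6 kcal/mol in free energy (harmonic, 1 atm) above the separated molecules at ωB97M-V/def2-TZVP//B3LYP-D3(BJ)/def2-SVP in the gas phase. The treatment of the low modes then yields a barrier of 29.2 kcal/mol in free energy (low modes after Grimme, 1 atm) above the separated molecules at ωB97M-V/def2-TZVP//B3LYP-D3(BJ)/def2-SVP in the gas phase. A standard state is the reference concentration or pressure to which every species in a free energy is referred. Changing it gives a barrier of 26.7 kcal/mol in free energy (harmonic, 1 M) above the separated molecules at ωB97M-V/def2-TZVP//B3LYP-D3(BJ)/def2-SVP in the gas phase. The same change, applied to the low-mode treatment, gives a barrier of 27.3 kcal/mol in free energy (low modes after Grimme, 1 M) above the separated molecules at ωB97M-V/def2-TZVP//B3LYP-D3(BJ)/def2-SVP in the gas phase.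

The same geometries can also be carried to other levels. Side by side, the barrier in electronic energy above the separated molecules in the gas phase, always with the saddle point and the minima on both sides as optimised at B3LYP-D3(BJ)/def2-SVP, comes to 12.9 kcal/mol at B3LYP-D3(BJ)/def2-SVP, 15.2 kcal/mol at B3LYP-D3(BJ)/def2-TZVP, 16.4 kcal/mol at M06-2X/6-31G(d), 17.5 kcal/mol at ωB97X-D/6-311+G(d,p) and 16.8 kcal/mol at ωB97M-V/def2-TZVP. Each can be set against the level of the geometry itself. Going from B3LYP-D3(BJ)/def2-SVP to B3LYP-D3(BJ)/def2-TZVP//B3LYP-D3(BJ)/def2-SVP, in electronic energy in the gas phase, raises the barrier, counted from the separated molecules, by 2.3 kcal/mol. In the same way, going from B3LYP-D3(BJ)/def2-SVP to M06-2X/6-31G(d)//B3LYP-D3(BJ)/def2-SVP, in electronic energy in the gas phase, raises the barrier, counted from the separated molecules, by 3.5 kcal/mol. The third comparison is that going from B3LYP-D3(BJ)/def2-SVP to ωB97X-D/6-311+G(d,p)//B3LYP-D3(BJ)/def2-SVP, in electronic energy in the gas phase, raises the barrier, counted from the separated molecules, by 4.6 kcal/mol.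

The path ends at the product `Cc1nocc1C1CC1`. The step has a reaction energy that comes to -78.2 kcal/mol in electronic energy between the minima at the two ends of the path at ωB97M-V/def2-TZVP//B3LYP-D3(BJ)/def2-SVP in the gas phase. It also has a reaction energy that comes to -73.9 kcal/mol in electronic energy between the minima at the two ends of the path at B3LYP-D3(BJ)/def2-SVP in the gas phase. Its two sides show a reaction energy that comes to -82.0 kcal/mol in electronic energy between the separate, relaxed molecules of the two sides at ωB97M-V/def2-TZVP//B3LYP-D3(BJ)/def2-SVP in the gas phase. For the reaction energy, the blind forecast of -72.0 kcal/mol for the reaction energy in electronic energy between the separate, relaxed molecules of the two sides at ωB97M-V/def2-TZVP//B3LYP-D3(BJ)/def2-SVP in the gas phase proved 10.0 kcal/mol too high.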